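`O=c1o[cH:4][cH:1][cH:3][c:2]1Cl.CS[C:8]#[C:9]C>>CS[C:8]1=[C:9](C)[C@H:4]2OC(=O)[C@:2]1(Cl)[CH:3]=[CH:1]2`

`O=c1o[cH:4][cH:1][cH:3][c:2]1C(F)(F)F.CS[C:8]#[C:9]C>>CS[C:8]1=[C:9](C)[C@@H:4]2OC(=O)[C@@:2]1(C(F)(F)F)[CH:3]=[CH:1]2`

Read from left to right, both reactions drawn here are of one class: each is a Diels-Alder reaction of a 2-pyrone with an alkyne.

The chloro member and the trifluoromethyl member share the same alkyne and the same bond changes. The alkyne has its triple bond between C8 and C9; C8 carries a sulfur atom with a methyl group on it, and C9 carries a methyl group. The other partner is a six-membered ring of five carbons and one oxygen, with a carbonyl carbon next to that ring oxygen. Going round from the ring oxygen, the ring runs C4, C1, C3, C2, then the carbonyl carbon. In both members two bonds form, C2-C8 and C4-C9, and no bond breaks. C8-C9 drops to a double bond. C2-C3 drops to a single bond, C1-C4 drops to a single bond, and C3-C1 rises to a double bond.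

The one change lies on C2. In the chloro member C2 carries a chlorine atom; in the trifluoromethyl member it carries a trifluoromethyl group, joined through that group's carbon. The changed group therefore stands directly on an atom that gains a bond. The products are bridged bicyclic lactones. A new six-membered carbon ring runs C2, C8, C9, C4, C1, C3 and holds two double bonds, C8-C9 and C3-C1. The ring oxygen and the carbonyl carbon form a bridge between C4 and C2.

Every barrier below is an electronic energy at B3LYP-D3(BJ)/def2-SVP; the geometries come from the gas phase for both media; which barrier is the lower is said only for gaps over 1.0 kcal/mol; the zero of both barriers is the separated molecules. The barriers in the gas phase are 14.8 kcal/mol for the chloro member and 16.3 kcal/mol for the trifluoromethyl member, a gap of 1.5 kcal/mol with the chloro member as the lower. In a conductor-like polarizable continuum model of acetonitrile the barrier is 16.5 kcal/mol for the chloro member and 17.4 kcal/mol for the trifluoromethyl member; the gap, 0.9 kcal/mol, is too close to call. Going from the gas phase to the conductor-like model of acetonitrile, the barrier of the chloro member moves by +1.7 kcal/mol, that of the trifluoromethyl member by +1.1 kcal/mol; taken as the trifluoromethyl member's barrier less the chloro member's, the gap is +1.5 kcal/mol in the gas phase and +0.9 kcal/mol in the conductor-like model of acetonitrile, a move of 0.6 kcal/mol. Across 533 counted pairs of 315 reactions in this class, 1.2 kcal/mol is the median size of a barrier's move and 0.5 kcal/mol that of a gap's; eight of ten gaps move by 0.9 kcal/mol or less; 344 of the pairs have a gap that is called in the gas phase: in the conductor-like model of acetonitrile the order is kept in 308 of these, turned round in none and too close to call in 36; the count holds this pair too. When a further pair of the class is taken up, the gap in the gas phase stands for the gap in the conductor-like model of acetonitrile, give or take 0.9 kcal/mol in eight cases of ten; against a gap's 0.5 kcal/mol, a barrier's own median move is 1.2 kcal/mol: twice as much or more; how true the continuum model is lies outside these numbers. Worked on this pair: a move of 0.6 kcal/mol, within the 0.9 kcal/mol that eight of ten keep; and the order that is called in the gas phase cannot be called in the conductor-like model of acetonitrile.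

How often such an estimate holds was counted on some computed cases of the class; for further cases it may hold less often.

Outside that comparison, on the same geometries, the more reliable ωB97M-V/def2-TZVP gives gas-phase barriers of 21.7 kcal/mol for the chloro member and 23.9 kcal/mol for the trifluoromethyl member.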